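`O=C1CC[N+:4](=[CH2:9])[N-:1]1.CCC[CH:8]=[CH2:5]`

Let us start with what has to be made and broken. Two new bonds have to form in this step, C9-C8 and N1-C5. C9-N4 drops to a single bond, and C8-C5 drops to a single bond as well. Here is the step as drawn, with the labels on the reacting atoms: `O=C1CC[N+:4](=[CH2:9])[N-:1]1.CCC[CH:8]=[CH2:5]>>CCC[C@H:8]1[CH2:9][N:4]2CCC(=O)[N:1]2[CH2:5]1`. The step drawn here, read from left to right, is a 1,3-dipolar cycloaddition of an azomethine imine to an alkene.

Now read the structures with me. The first molecule, `[CH2:9]=[N+:4]1CCC(=O)[N-:1]1`, is a five-membered ring that holds two neighbouring nitrogens, a carbonyl group and two ring methylene groups, with a third methylene outside the ring. N4 carries the formal positive charge and the double bond to C9. N1 carries the formal negative charge and is bonded to the carbonyl carbon. The second molecule, `[CH2:5]=[CH:8]CCC`, is a terminal alkene: C5 is the end methylene, and C8 bears the propyl group.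

Connect them in your head. You can see that C9 and N1 are the two ends of a three-atom chain through N4, and that C8 and C5 are the two alkene carbons. The product, `CCC[C@H:8]1[CH2:9][N:4]2CCC(=O)[N:1]2[CH2:5]1`, has two five-membered rings that share a nitrogen-nitrogen bond. The propyl group stays on C8, which is now a ring atom. The calculation follows the endo transition state, with propyl as the reference group. The path runs in one stage.

You need two conventions for what comes next. Here the level is B3LYP-D3(BJ)/def2-SVP in the gas phase, energies are told in electronic energy and a barrier is measured from the complex of the two partners, save where something else is named. By bond order is meant the Wiberg bond order in the IAO basis, by charge the IAO charge.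

Now walk along the path from the reactant end, and keep your eye on C9 and C8, and on N1 and C5. 24% into the stretch of the path in which the bonds change, the electronic energy at B3LYP-D3(BJ)/def2-SVP in the gas phase stands at 9.5 kcal/mol above the complex of the two partners; C9-C8 is 2.51 Å long (bond order 0.13), N1-C5 is 2.48 Å long (0.11).

Where does the transition state lie? The transition state lies at 48% of the stretch of the path in which the bonds change.

And how high is it? In the calculation the climb comes out as a barrier that comes to 14.0 kcal/mol above the complex of the two partners, in electronic energy at B3LYP-D3(BJ)/def2-SVP in the gas phase. Alongside it stands a barrier that comes to 17.3 kcal/mol above the complex of the two partners, in electronic energy at ωB97M-V/def2-TZVP//B3LYP-D3(BJ)/def2-SVP in the gas phase.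

How far have the two forming bonds come there? Early or late is judged here by the bond orders: on average the two forming bonds have come 36% of their way at the transition state (early under 40%, late over 60%), which makes it early; the place on the way, in per cent of the stretch, is a second measure.

Stay with C9-C8 and N1-C5 for the next point on the path. 51% into the stretch of the path in which the bonds change, the electronic energy at B3LYP-D3(BJ)/def2-SVP in the gas phase stands at 13.8 kcal/mol above the complex of the two partners; C9-C8 is 2.10 Å long (bond order 0.46), N1-C5 is 2.22 Å long (0.35). The path goes on beyond the point at 51% of that stretch: the energy there is still 49.0 kcal/mol above the minimum at the product end of the path. The calculation gives a reaction energy that comes to -35.2 kcal/mol between the minima at the two ends of the path, in electronic energy at B3LYP-D3(BJ)/def2-SVP in the gas phase.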